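`COC(=O)[C@@:9]12[C@H](CO)[C@@H](C)[C@@H:5]([CH:6]=[CH:3]1)[O:7][C:8]2=O`

What has to be known first is what sits where. C9 is a quaternary bridgehead: it carries the ester group and is bonded to the carbonyl carbon C8, to the alkene carbon C3, and to the ring carbon that bears the hydroxymethyl group. C5, the other bridgehead, carries O7 and stands between the alkene carbon C6 and the ring carbon that bears the methyl group. Drawn from left to right, the step is `COC(=O)[C@@:9]12[C@H](CO)[C@@H](C)[C@@H:5]([CH:6]=[CH:3]1)[O:7][C:8]2=O>>COC(=O)[C:9]1=[CH:3][CH:6]=[CH:5][C@H](C)[C@H]1CO.O=[C:8]=[O:7]`. The step drawn here, read from left to right, is a retro-Diels-Alder loss of carbon dioxide from the bicyclic adduct of a 2-pyrone and an alkene.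

Which bonds must change? C9-C8 and C5-O7 break, C3-C6 drops to a single bond, and C9-C3, C6-C5 and O7-C8 each rise to a double bond.

What should that cost, and what should it return? The forecaster expected the climb to come from the two breaking bonds, which would have to be largely broken before the diene and carbon dioxide are fully formed. The forecaster expected the reaction to run downhill because a bicyclic ester is traded for a conjugated diene and a very stable small molecule. It reasoned that the descent should stay limited, with the new ring gaining no extra reward beyond that conjugation.

A number means little until its terms are fixed. The level is ωB97M-V/def2-TZVP//B3LYP-D3(BJ)/def2-SVP in the gas phase and the energies are given in electronic energy, unless something else is named; a barrier is counted from the reactant at its lowest located minimum.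

How high is the saddle point, then? The calculation finds a 36.0 kcal/mol barrier in electronic energy above the reactant at its lowest located minimum at ωB97M-V/def2-TZVP//B3LYP-D3(BJ)/def2-SVP in the gas phase. The blind forecast of 31.0 kcal/mol for the barrier in electronic energy above the reactant at its lowest located minimum at ωB97M-V/def2-TZVP//B3LYP-D3(BJ)/def2-SVP in the gas phase lies 5.0 kcal/mol under the calculated value.

Does the answer depend on where the count starts? The path has a starting point of its own, and it yields a 36.0 kcal/mol barrier in electronic energy above the minimum at the reactant end of the path at ωB97M-V/def2-TZVP//B3LYP-D3(BJ)/def2-SVP in the gas phase.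

How much of the figure belongs to the method? On the geometries optimised at B3LYP-D3(BJ)/def2-SVP, the saddle point's and those of the minima on both sides, the barrier in electronic energy above the reactant at its lowest located minimum in the gas phase comes to 29.2 kcal/mol at B3LYP-D3(BJ)/def2-SVP, 35.3 kcal/mol at M06-2X/6-311+G(d,p), 35.9 kcal/mol at M06-2X/def2-TZVP, 33.2 kcal/mol at PBE0-D3(BJ)/def2-TZVP and 36.0 kcal/mol at ωB97M-V/def2-TZVP. Each of the three remaining levels can also be read as a shift. Set against B3LYP-D3(BJ)/def2-SVP, M06-2X/6-311+G(d,p)//B3LYP-D3(BJ)/def2-SVP raises the barrier, counted from the reactant at its lowest located minimum, by 6.1 kcal/mol, both in electronic energy in the gas phase. Set against B3LYP-D3(BJ)/def2-SVP, M06-2X/def2-TZVP//B3LYP-D3(BJ)/def2-SVP raises the barrier, counted from the reactant at its lowest located minimum, by 6.7 kcal/mol, both in electronic energy in the gas phase. Set against B3LYP-D3(BJ)/def2-SVP, PBE0-D3(BJ)/def2-TZVP//B3LYP-D3(BJ)/def2-SVP raises the barrier, counted from the reactant at its lowest located minimum, by 4.0 kcal/mol, both in electronic energy in the gas phase.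

And where does the step lead? The path ends with a reaction energy in electronic energy between the minima at the two ends of the path at ωB97M-V/def2-TZVP//B3LYP-D3(BJ)/def2-SVP in the gas phase that comes to -8.7 kcal/mol. The path also has a reaction energy in electronic energy between the minima at the two ends of the path at B3LYP-D3(BJ)/def2-SVP in the gas phase that comes to -13.1 kcal/mol. The step also has a reaction energy in electronic energy between the separate, relaxed molecules of the two sides at ωB97M-V/def2-TZVP//B3LYP-D3(BJ)/def2-SVP in the gas phase that comes to -6.5 kcal/mol. The blind forecast of -14.0 kcal/mol for the reaction energy in electronic energy between the separate, relaxed molecules of the two sides at ωB97M-V/def2-TZVP//B3LYP-D3(BJ)/def2-SVP in the gas phase lies 7.5 kcal/mol under the calculated value.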